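`C[C@@H](c1ccc(Cl)cc1)[CH:4]=[O+:1][BH-:9](C)C`

H9-C4 forms and B9-H9 breaks in this reaction: `C[C@@H](c1ccc(Cl)cc1)[CH:4]=[O+:1][BH-:9](C)C>>C[C@@H](c1ccc(Cl)cc1)[CH2:4][O:1][B:9](C)C`.

The step drawn here, read from left to right, is a hydride shift from boron to carbon in the Lewis adduct of a borane and a carbonyl compound.

What is the reactant? It is a single molecule that carries two formal charges. Its boron atom, B9, holds two methyl groups and H9, and it is also joined to O1; B9 bears a formal negative charge. O1 bears a formal positive charge and is doubly bonded to C4.

What sits on and next to the carbon that is attacked? C4 carries one hydrogen of its own, and its remaining bond goes to a neighbouring carbon. That neighbour is a stereocentre. It carries a hydrogen, a methyl group and a phenyl ring with a chlorine atom at the para position.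

Which bonds change, as drawn? H9-C4 forms. B9-H9 breaks. C4-O1 drops to a single bond. B9-O1 is drawn as a single bond on both sides of the arrow.

What is the product? It is a neutral molecule as drawn, with no formal charge on O1 or on B9. C4 now carries two hydrogens, the former H9 and the one it already had, and so it is a methylene carbon standing between O1 and the stereocentre. O1 links C4 to B9. B9 is joined to O1 and to its two methyl groups.

What stays as it was? The two methyl groups stay on B9. The stereocentre is drawn with the same arrangement on both sides, and none of its bonds is among those that change. The chlorine atom and the phenyl ring are also untouched.

Which atom changes its partner? H9 does: it starts on B9 and ends on C4. Seen from O1, the neighbours are the same two atoms on both sides, C4 and B9. Seen from B9, the neighbours go from four atoms to three.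

Energies are electronic, at B3LYP-D3(BJ)/def2-SVP in the gas phase, counted from the minimum at the reactant end of the path; how far a bond has come means the share made of its change in Wiberg bond order between the path's two ends. 10.6 kcal/mol up to the saddle point, -48.7 kcal/mol from end to end of the path. At the saddle point H9-C4 measures 1.93 Å (bond order 0.10) and B9-H9 measures 1.26 Å (bond order 0.80).

13%: so far, on the mean, the two forming and breaking bonds have come at the saddle point; over 85 steps of the class, computed alike, the median is 10%, and the middle eight tenths run from 4% to 14%: this step lies at the upper edge of that span, within a point of its end. These steps split at their median reaction energy, -37.5 kcal/mol: the more downhill half has its saddle points at a median of 12%, the other half at 10%: 2 points apart, the more downhill half the further along, but step by step the tie is weak (a correlation of -0.16 between reaction energy and progress; short of -0.50): in this class the two halves do not part clearly; this step is of the more downhill half. The 116 classes computed alike, cut in three by their median reaction energies: in the most downhill third (-107.7 kcal/mol to -31.9 kcal/mol) the classes' saddle points lie at a median of 27%, in the middle third at 40%, in the third at the uphill end (-6.0 kcal/mol to +37.8 kcal/mol) at 51%; this step's class, at -37.5 kcal/mol, is of the first third; for related steps textbooks know this direction, the more downhill the earlier the saddle point, as the Hammond postulate; inside this step's own class, as said, the halves do not show it. On a next step of this step's class allow for 6 points to either side of the class's median: eight of ten or more of its steps lie within that.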